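`N#Cc1ccc(C[N+:2]([B-:8](F)(F)[CH2:6][CH:5]=[CH2:3])=[CH2:7])cc1`

The ring in which the bonds change has six atoms at the saddle point, in a chair: N2, B8, C6, C5, C3, C7, and back to N2. The step as drawn is `N#Cc1ccc(C[N+:2]([B-:8](F)(F)[CH2:6][CH:5]=[CH2:3])=[CH2:7])cc1>>N#Cc1ccc(C[N:2]([B:8](F)F)[CH2:7][CH2:3][CH:5]=[CH2:6])cc1`. The step drawn here, read from left to right, is a transfer of the allyl group from boron to the imine carbon within the adduct of an allylborane with an imine, over a ring of six, giving an aminoborane. Note to self: read the reactant atom by atom. It is one neutral molecule with a pair of formal charges inside it: B8 bears the negative charge and N2 the positive one. B8 has four substituents: two fluorines, N2 and the allyl methylene C6. C6 is bonded to C5, a carbon with one hydrogen, and C5 is double-bonded to C3, the terminal methylene of the allyl group. N2 carries B8, a para-cyanobenzyl group and a double bond to C7. C7 is a methylene, with two hydrogens and no other substituent. Now the changes. C3-C7 forms, joining the allyl terminus to the imine carbon. C6-B8 breaks, taking the allyl group off boron. C3-C5 drops to a single bond, C5-C6 rises to a double bond, and N2-C7 drops to a single bond. The product is `[CH2:6]=[CH:5][CH2:3][CH2:7][N:2](Cc1ccc(C#N)cc1)[B:8](F)F`. New in it is the butenyl chain on N2, made of C7, C3, C5 and C6, with C6 as its terminal methylene. B8 now bears two fluorines and N2, three substituents in all, and neither B8 nor N2 has a formal charge. B3LYP-D3(BJ)/def2-SVP for energies, geometries and harmonic frequencies alike, an ideal gas at 298.15 K and 1 atm; in this class one molecule passes through the saddle point, and barriers count from the reactant at its lowest located minimum. To the electronic barrier are added the changes in zero-point energy and thermal enthalpy and the entropy term, which is minus the temperature times the change in entropy. This step's correction, +1.5 kcal/mol, is the barrier in free energy, 6.2 kcal/mol, less the electronic barrier, 4.7 kcal/mol. By itself the entropy term is +1.9 kcal/mol: on one molecule's way to the saddle point, translation and nearly all rotation stay as they were. A median correction of +1.6 kcal/mol comes from 192 counted steps of the class; the range +1.0 kcal/mol to +2.4 kcal/mol covers four of five; the step told here lies inside that range. An estimate for a further step of the class: its electronic barrier and 1.6 kcal/mol on top, give or take 0.8 kcal/mol; at least four counted steps in five bear that out. 4.7 kcal/mol plus 1.6 kcal/mol makes 6.3 kcal/mol; computed: 6.2 kcal/mol; the gap, 0.1 kcal/mol, lies inside the margin.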